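Start with the ring of atoms in which the bonds change, and read it off the reaction as drawn: `Br[C:7](=[CH2:9])[CH:6]=[O:1].CCO[CH:5]=[CH2:3]>>CCO[C@@H:5]1[CH2:9][C:7](Br)=[CH:6][O:1][CH2:3]1`. At the saddle point the reacting atoms make a ring of six: O1, C6, C7, C9, C5 and C3. The step drawn here, read from left to right, is a hetero-Diels-Alder reaction of a heterodiene with an alkene.

The heterodiene is `[CH2:9]=[C:7](Br)[CH:6]=[O:1]`, a three-carbon aldehyde. O1 is the aldehyde oxygen, double-bonded to C6. C6 carries one hydrogen and is joined by a single bond to C7. C7 is double-bonded to C9, and C9 is a methylene end. The four atoms O1, C6, C7 and C9 thus make a chain with a double bond at each end. The alkene is `[CH2:3]=[CH:5]OCC`, ethyl vinyl ether. Its double bond joins C5 and C3. C5 carries the ethoxy group and one hydrogen, and C3 is a methylene end.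

Two groups stand at the reacting atoms. Bromine stands on C7, an inner atom of the chain, next to both C6 and C9. The ethoxy group stands on C5, bonded through its oxygen. Apart from hydrogen, C6, C9 and C3 carry no group.

Now the bonds. Two new bonds form. C9-C5 forms between the methylene end of the heterodiene and the carbon that carries the ethoxy group. O1-C3 forms between the aldehyde oxygen and the methylene end of the alkene. The three double bonds of the two reactants all change. C6-O1 drops to a single bond, C9-C7 drops to a single bond, and C5-C3 drops to a single bond. C7-C6 rises to a double bond. Bromine stays on C7 and the ethoxy group stays on C5.

The product is `CCO[C@H:5]1[CH2:3][O:1][CH:6]=[C:7](Br)[CH2:9]1`, a dihydropyran: a ring of five carbons and O1. Its one double bond joins C6 and C7, with bromine on C7. C9 and C3 are now ring methylene groups. O1 is joined to C6 and C3, and C3 stands between O1 and C5. C5 carries the ethoxy group and is drawn with one definite configuration.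

At B3LYP-D3(BJ)/def2-SVP in the gas phase: electronic energies, counted from the complex of the two partners; a bond's progress is the share made of its change in Wiberg bond order between the path's two ends. The path computed for this step runs through the exo saddle point, though the endo one is lower in energy. The barrier comes to 29.9 kcal/mol, the reaction energy to -19.6 kcal/mol. The saddle point in numbers: C9-C5 2.02 Å (bond order 0.49) and O1-C3 2.06 Å (bond order 0.37). 45%: so far, on the mean, the two forming bonds have come at the saddle point; over 165 steps of the class, computed alike, the median is 35%, and the middle eight tenths run from 28% to 42%: this step lies over the upper end of that span. Cut in two at their median reaction energy, -29.0 kcal/mol, these steps part so: the more downhill half has its saddle points at a median of 30%, the other half at 39%: in this class the bonds have come less far at the saddle points of the more downhill steps; this step is of the less downhill half. Beside two other classes computed alike, from the most downhill on, each with its median reaction energy and the median of how far the bonds have come at its saddle points: a 1,3-dipolar cycloaddition of an azomethine imine to an alkene, 120 steps: -37.5 kcal/mol, 31%; this step's class, 165 steps: -29.0 kcal/mol, 35%; a loss of carbon monoxide from a furan-2,3-dione to an alpha-oxoketene, 158 steps: +18.8 kcal/mol, 69%. In 63 of every 100 steps of this step's class the bond that stands in C9-C5's place is further along at the saddle point than the one in O1-C3's, in 0 the other way round; in 37 the two are level or no call can be made; for this step no call can be made. On a next step of this step's class allow for 7 points to either side of the class's median: eight of ten or more of its steps lie within that; less far the more downhill that next step is.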